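How high is the barrier of the step `CO[c:6]1[cH:5][cH:1]o[cH:4]1.c1cncc(C[CH:7]=[O:2])c1>>CO[C:6]1=[CH:5][C@H:1]2O[C@@H:4]1[C@@H:7](Cc1cccnc1)[O:2]2`, and how does that figure depend on the kind of energy and the starting point of the count?

In the furan, the methoxy group sits on C6, which is bonded to C4 and C5, and the ring oxygen links C1 and C4. In the aldehyde, the carbonyl carbon C7 carries a pyridylmethyl group, and O2 is its carbonyl oxygen. The bonds C4-C7 and C1-O2 form, and C7-O2 drops to a single bond. C6-C5 rises to a double bond, and C4-C6 and C5-C1 drop to single bonds. The step drawn here, read from left to right, is a hetero-Diels-Alder reaction of a diene with a heterodienophile. The reacting atoms form a ring of six atoms in the transition state, on an endo path.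

The forecaster reasoned that the furan must give up its ring stabilisation. It expected the oxygen-bridged bicycle to add a further cost. Two new single bonds should replace a ring double bond and a carbon-oxygen double bond, and that exchange should still leave the reaction downhill. The forecaster reasoned that the methoxy group on C6 should enrich C4 and so favour its bond to C7. That match should ease the barrier, but the forecaster thought carbonyl partners poor at such additions. The forecaster judged this reluctance the stronger effect.

The setting, unless another is named: electronic energy, ωB97M-V/def2-TZVP//B3LYP-D3(BJ)/def2-SVP, the gas phase, with a barrier measured from the separated molecules. The calculation arrives at a barrier of 18.0 kcal/mol above the separated molecules, in electronic energy at ωB97M-V/def2-TZVP//B3LYP-D3(BJ)/def2-SVP in the gas phase. On the height of the saddle point, the blind forecast of 27.0 kcal/mol for the barrier in electronic energy above the separated molecules at ωB97M-V/def2-TZVP//B3LYP-D3(BJ)/def2-SVP in the gas phase was 9.0 kcal/mol too high.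

The first correction is zero-point energy, with a barrier of 19.9 kcal/mol above the separated molecules, in electronic energy with zero-point energy at ωB97M-V/def2-TZVP//B3LYP-D3(BJ)/def2-SVP in the gas phase. Enthalpy comes next, with a barrier of 19.1 kcal/mol above the separated molecules, in enthalpy at ωB97M-V/def2-TZVP//B3LYP-D3(BJ)/def2-SVP in the gas phase. The step to free energy brings a barrier of 34.0 kcal/mol above the separated molecules, in free energy (harmonic, 1 atm) at ωB97M-V/def2-TZVP//B3LYP-D3(BJ)/def2-SVP in the gas phase. The treatment of the low modes then yields a barrier of 34.4 kcal/mol above the separated molecules, in free energy (low modes after Grimme, 1 atm) at ωB97M-V/def2-TZVP//B3LYP-D3(BJ)/def2-SVP in the gas phase.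

The standard state of a free energy for dissolved molecules is a molar concentration of each species in place of a fixed pressure. That choice brings a barrier of 32.1 kcal/mol above the separated molecules, in free energy (harmonic, 1 M) at ωB97M-V/def2-TZVP//B3LYP-D3(BJ)/def2-SVP in the gas phase. With the low modes treated as well, the figure is a barrier of 32.5 kcal/mol above the separated molecules, in free energy (low modes after Grimme, 1 M) at ωB97M-V/def2-TZVP//B3LYP-D3(BJ)/def2-SVP in the gas phase.

A second zero is the complex that the two molecules form on approach. Counted from there, the calculation places a barrier of 21.6 kcal/mol above the complex of the two partners, in electronic energy at ωB97M-V/def2-TZVP//B3LYP-D3(BJ)/def2-SVP in the gas phase. The molar standard state has a barrier of 26.7 kcal/mol above the complex of the two partners, in free energy (harmonic, 1 M) at ωB97M-V/def2-TZVP//B3LYP-D3(BJ)/def2-SVP in the gas phase. Counted from the complex of the two partners the barrier in electronic energy at B3LYP-D3(BJ)/def2-SVP in the gas phase is 5.7 kcal/mol higher than counted from the separated molecules. One caution: in a basis of this size each partner borrows the other's basis functions once the two are close, which lowers the complex and the transition state by a few kcal/mol against the separated molecules (basis-set superposition).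

The two sides differ by a -6.2 kcal/mol reaction energy between the separate, relaxed molecules of the two sides, in electronic energy at ωB97M-V/def2-TZVP//B3LYP-D3(BJ)/def2-SVP in the gas phase. The blind forecast of -8.0 kcal/mol for the reaction energy in electronic energy between the separate, relaxed molecules of the two sides at ωB97M-V/def2-TZVP//B3LYP-D3(BJ)/def2-SVP in the gas phase was 1.8 kcal/mol too low, which counts as a hit. The path itself closes with a -1.9 kcal/mol reaction energy between the minima at the two ends of the path, in electronic energy at ωB97M-V/def2-TZVP//B3LYP-D3(BJ)/def2-SVP in the gas phase.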